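`Clc1ccc([C:9]([CH:1]=[C:7]=[O:6])=[O:5])cc1.C[C:3]#[CH:4]>>C[c:3]1[o:5][c:9](-c2ccc(Cl)cc2)[cH:1][c:7](=[O:6])[cH:4]1`

`Clc1ccc([C:9]([CH:1]=[C:7]=[O:6])=[O:5])cc1.CO[C:3]#[CH:4]>>CO[c:3]1[o:5][c:9](-c2ccc(Cl)cc2)[cH:1][c:7](=[O:6])[cH:4]1`

Read from left to right, both reactions drawn here are of one class: each is a [4+2] cycloaddition of an alpha-oxoketene with an alkyne to a 4H-pyran-4-one.

The single change between the two structures is the group on C3 of the alkyne: a methyl group in the methyl member, and a methoxy group, attached through its oxygen, in the methoxy member. C3 is itself an atom that gains a bond, and the changed group stands directly on it. The alkyne is propyne in the methyl member and methoxyethyne in the methoxy member; C3 and C4 are its triply bonded carbons, and C4 is the terminal one, bearing a hydrogen. The other partner is the same in both members: an alpha-oxoketene in which C9 carries a para-chlorophenyl ring and the ketone oxygen O5, and is joined through C1, which bears one hydrogen, to the ketene carbon C7 with its oxygen O6. Two new bonds form in both members, O5-C3 and C7-C4, and no bond breaks outright. O5-C9 drops to a single bond, C1-C7 drops to a single bond, C3-C4 drops to a double bond, and C9-C1 rises to a double bond. Each product holds a six-membered ring with one oxygen in it. That ring runs O5, C3, C4, C7, C1, C9, and O6 stands outside it as the carbonyl oxygen on C7. C9 keeps the para-chlorophenyl ring, and C3 keeps the methyl group in the methyl member's product and the methoxy group in the methoxy member's.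

At 1.0 kcal/mol or less a gap counts as too close to call; either member's barrier starts from the separated molecules; the level and the medium stay the same throughout: B3LYP-D3(BJ)/def2-SVP, in the gas phase; one set of geometries, from B3LYP-D3(BJ)/def2-SVP, serves both kinds of energy, and the harmonic frequencies come from there too; the zero-point-corrected energy is the electronic energy plus the zero-point energy of the harmonic vibrations.

In electronic energy, the methyl member has a barrier of 12.0 kcal/mol and the methoxy member one of 2.7 kcal/mol: the two lie 9.3 kcal/mol apart, and the methoxy member has the lower barrier.

The methyl member's barrier stands at 13.0 kcal/mol and the methoxy member's at 3.5 kcal/mol in the zero-point-corrected energy; the methoxy member's is the lower by 9.5 kcal/mol.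

Between electronic energy and the zero-point-corrected energy the two barriers move by +1.0 kcal/mol (the methyl member) and +0.8 kcal/mol (the methoxy member); the gap, the methoxy member's barrier less the methyl member's, goes from -9.3 kcal/mol to -9.5 kcal/mol: a move of 0.2 kcal/mol.

With 299 pairs of 216 reactions of this class counted, the same change of the kind of energy moves a barrier by 1.0 kcal/mol in the median and a pair's gap by 0.1 kcal/mol, sizes without sign; eight of ten gaps move by 0.2 kcal/mol or less; of the 196 pairs whose gap is called in electronic energy, the order is kept in the zero-point-corrected energy by 194, turned round by none and too close to call for 2; the count holds this pair too.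

With a further pair of the class in view, the gap in the zero-point-corrected energy is estimated as the gap in electronic energy, plus or minus 0.2 kcal/mol in eight cases of ten; a barrier by itself moves by 1.0 kcal/mol in the median, at least twice as far as a gap (0.1 kcal/mol); what is counted is how the change of the kind of energy carries through a pair, not the error of the harmonic treatment.

Worked on this pair: a move of 0.2 kcal/mol, within the 0.2 kcal/mol that eight of ten keep; the pair's order holds: the methoxy member has the lower barrier in electronic energy and in the zero-point-corrected energy.

How often such an estimate holds was counted on some computed cases of the class; for further cases it may hold less often.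

Outside that comparison, on the same geometries, the more reliable ωB97M-V/def2-TZVP gives electronic barriers of 19.7 kcal/mol for the methyl member and 9.5 kcal/mol for the methoxy member.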